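A: The step as drawn: `c12[n:6]cc(cc2cc(cc1F)F)C(O)=O.c1(ccc(cc1)F)[CH2:3][Br:9]>>c1c([CH2:3][n+:6]2c3c(F)cc(cc3cc(c2)C(O)=O)F)ccc(c1)F.[Br-:9]`. The substrate is two fused six-membered rings. One neighbour of N6 is a ring carbon bearing hydrogen, and the next ring carbon beyond it carries the carboxylic acid group. The other neighbour of N6 is a fusion carbon, and the carbon beside that one bears a fluorine.

B: And the other partner?

A: In the fluorobenzyl bromide, C3 is a methylene group carrying Br9 and a benzene ring, with a fluorine opposite that methylene on the ring. N6-C3 forms and C3-Br9 breaks. In the product N6 carries a formal positive charge, and Br9 is a bromide anion. In kind, the step is an SN2 attack on an alkyl halide by a pyridine-type ring nitrogen.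

B: Then what is open? What is the barrier, and can one number say it? Which kind of energy, and which zero?

A: Counting starts at the isolated molecules, in gas-phase electronic energy, where nothing else is named. The origin of both geometries and energies is OrbMol v2 (a neural network potential). The saddle point shows a barrier of 32.1 kcal/mol, in electronic energy, above the separate molecules. The path was followed from a single initial conformer.

B: That is the bare electronic energy. What happens on going over to free energy?

A: Free energy (298 K and 1 atm, low modes after Grimme) in place of electronic energy lifts the barrier from the isolated molecules by 14.8 kcal/mol. The calculation then gives a barrier of 46.9 kcal/mol, in free energy, above the separated molecules.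

B: What does the treatment of low modes after Grimme do?

A: Each vibration's entropy lies between that of a harmonic oscillator and that of a free rotor, the softer vibration standing closer to the rotor, while zero-point energy and enthalpy stay harmonic.

B: And the zero? Can the count begin at the pair that the two partners form?

A: Yes. In electronic energy the saddle point then shows a barrier of 41.1 kcal/mol, in electronic energy, above the complex of both partners. Counting from the complex of both partners instead of the isolated molecules puts 9.0 kcal/mol on the electronic barrier. Free energy on that same count gives a barrier of 42.4 kcal/mol, in free energy, above the complex of the two partners. The potential was built to copy ωB97M-V with def2-TZVPD.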